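Let us put on the board what the forecaster could see, and what not. It could see the two drawn structures, the list of bonds that change, the level and the medium; it saw no number from the calculation. The reactant is `C[O:1][C@H:7](C)[C@@H:4](N)[NH:5]N` and the product is `C[O:1][C@@H:4](N)[C@H:7](C)[NH:5]N`. C7 and C4 are neighbours, bonded to one another on both sides. In the reactant C7 carries a methyl group and the methoxy oxygen O1, and C4 carries an amino group and the hydrazine nitrogen N5. In the product the two heteroatoms have changed places. C7-O1 breaks and C4-N5 breaks. C4-O1 forms and C7-N5 forms. The four reacting atoms make a ring of four at the saddle point, and the product side is one molecule.

Now the reasoning from the structures alone. The forecaster pictured both O1 and N5 bridging the bond between C4 and C7, each partly bonded to both carbons. It reasoned that weakening two strong bonds from carbon to a heteroatom at once should be costly. The forecaster thought that the amino lone pair on C4 could support a partly positive carbon, and that the lone pairs of the migrating atoms would help them bridge. It reasoned that some charge separation would bring the cost down, but that the barrier should remain large with no solvent to help. On position, the forecaster argued that each side has one carbon bearing oxygen and one bearing the hydrazine, so that the two sides should be close in energy and the transition state should be central. For the forming bonds it expected stretched contacts, and it guessed that the one to nitrogen would be the longer of the two since it judged nitrogen the larger atom.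

We turn to the saddle point itself, geometry before anything else. The calculation gives lengths of 2.20 Å for C4-N5 and 2.08 Å for C7-O1 and 2.28 Å for C4-O1 and 2.03 Å for C7-N5 at the transition state. The guess that the forming bond to nitrogen would be longer than the forming bond to oxygen does not hold. For the oxygen, which sits between two carbons, C7-O1 at the transition state, 2.08 Å, is shorter than C4-O1, 2.28 Å.

How far has each bond changed in that one picture? A word on definitions: the bond orders are of Wiberg's kind, in the IAO basis and the charges are IAO charges, at B3LYP-D3(BJ)/def2-SVP on the data set's geometries. For the two breaking bonds the calculation gives that C4-N5 has made 69% of its change in bond order at the transition state, and that C7-O1 has made 72% of its change in bond order. For the two forming bonds, C4-O1 has made 12% of its change in bond order, and C7-N5 has made 36% of its change in bond order. At the carbon C4, at the transition state, C4-N5 is further along than C4-O1. At the carbon C7, C7-O1 is further along than C7-N5 at the transition state. Over the whole ring, the four forming and breaking bonds have made 47% of their change in bond order on average at the transition state. The charges that the calculation puts on the two migrating atoms are -0.65 e on O1 and -0.40 e on N5; on the two carbons they are 0.11 e on C4 and 0.07 e on C7.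

That brings us to the energies, and we need the convention on the board: barriers are counted from the reactant as the data set optimised it on its own; unless something else is named they are given in electronic energy, in the gas phase, at B3LYP-D3/TZVP. The saddle point and the energies, at B3LYP-D3/TZVP, come from the RGD1 data set, which assigned the saddle point to this reaction with a trained classifier and reports no path followed from it at a DFT level; ours, on the data set's geometries, are the bond orders and charges, at B3LYP-D3(BJ)/def2-SVP. The data set lists this step in the opposite direction: the side told here as the reactant is the one that it lists as the product, and the barrier told here is counted from the data set's own energies of the saddle point and of that side. For the exchange as we have drawn it, the calculation gives a barrier of 72.9 kcal/mol in electronic energy at B3LYP-D3/TZVP in the gas phase (above the reactant as the data set optimised it on its own). For the way back it gives a reverse barrier of 75.4 kcal/mol in electronic energy at B3LYP-D3/TZVP in the gas phase (above the product as the data set optimised it on its own). Between the two sides we have a reaction energy in electronic energy at B3LYP-D3/TZVP in the gas phase (between the molecules of the two sides, each as the data set optimised it on its own) that comes to -2.5 kcal/mol.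

Now we go down the list item by item. On the height: the blind forecast of 45.0 kcal/mol for the barrier in electronic energy at B3LYP-D3/TZVP in the gas phase (above the reactant as the data set optimised it on its own) was 27.9 kcal/mol too low. On the position of the saddle point: the blind forecast that the transition state would be central holds: this is a central transition state. On the new bond to oxygen: the blind forecast of 2.05 Å for C4-O1 at the transition state was 0.23 Å too short. On the new bond to nitrogen: the forecast of 2.12 Å for C7-N5 was 0.09 Å too long, which counts as a hit.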